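For the step `COC(=O)[N:9]=[N+:7]=[N-:3].CN(C)C(=O)[CH:6]=[CH2:1]>>COC(=O)[N:9]1[N:7]=[N:3][CH2:1][C@H:6]1C(=O)N(C)C`, how high is the barrier, how long are the forming bonds at the transition state, and what kind of transition state is it?

On seeing the structures the forecaster mistakenly thought that the terminal nitrogen N3 would be the nucleophilic end of the chain and that the ester-bearing N9 would be the electron-poor end; in an azide the substituted nitrogen is the nucleophilic end and the terminal nitrogen the electrophilic one.

The step drawn here, read from left to right, is a 1,3-dipolar cycloaddition of an azide to an alkene.

Partner A is `COC(=O)[N:9]=[N+:7]=[N-:3]`, which bears N3, N7 and N9, and partner B is `[CH2:1]=[CH:6]C(=O)N(C)C`, which bears C1 and C6.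

The drawing shows the ester group on N9 and the dimethylamide group on C6, while C1 is the methylene end of the double bond. It puts a formal positive charge on N7 and a formal negative charge on N3, and the product carries neither. Two bonds form, N9-C6 and N3-C1, so a ring closes through N9, N7, N3, C1 and C6. As drawn, N9-N7 drops to a single bond and C6-C1 drops to a single bond, while N7 and N3 are drawn with a double bond on both sides.

The forecaster reasoned that the amide carbonyl would drain density from C1 and that C1 would be the site most open to attack from N3. The forecaster reasoned that N9 would be the poorer nucleophile, following its mistaken ranking of the azide's two ends, and that C6 would be the less electrophilic carbon, so N3-C1 should be the shorter of the two forming bonds at the transition state and N9-C6 should be the longer. The forecaster judged that neither forming bond would be close to its final length, and it concluded that the transition state would be central. The forecaster reasoned that both partners would be electron-poor and that their frontier interaction would be weak, so the barrier should stand above that of an azide addition to a simple electron-rich alkene.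

Now the calculation. The path has a single stage. At its saddle point the reacting atoms form a ring of five atoms, and the arrangement is s-cis: the carbonyl group on C6 has its oxygen on the same side of its bond to C6 as the double bond C6-C1. The saddle point has a single imaginary frequency of 363i cm-1, and of the stretching of the two forming bonds in the imaginary mode, N3-C1 makes up 65%.

The optimised structure has an N3-C1 distance of 2.03 Å at the transition state. The forecast of 2.12 Å for N3-C1 turned out 0.09 Å too long, which counts as a hit. The partner bond on the ester side comes out with an N9-C6 distance of 2.18 Å. The forecast of 2.40 Å for N9-C6 turned out 0.22 Å too long. For scale, the closed ring has an N9-C6 distance of 1.47 Å at the product end of the path and an N3-C1 distance of 1.48 Å.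

The charges are IAO charges and the bond orders are of Wiberg's kind, in the IAO basis, at B3LYP-D3(BJ)/def2-SVP. How far have the forming bonds come at the saddle point? The structure carries an N3-C1 bond order of 0.43 at the transition state and an N9-C6 bond order of 0.30. N3-C1 stands at 43% of its change in bond order, and N9-C6 stands at 31% of its change in bond order. The two forming bonds have made 37% of their change in bond order on average. The blind forecast that the transition state would be central does not hold: the transition state is early.

The azide chain and the alkene carbons show an N9-N7 bond order of 1.34 at the transition state, an N7-N3 bond order of 2.13 and a C6-C1 bond order of 1.49. Between the two molecules, partner A has taken up 0.10 e of charge at the transition state, and partner B has given up 0.10 e of charge at the transition state.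

Energies come next. Unless something else is named, barriers are counted from the complex of the two partners and given in electronic energy, in the gas phase, at ωB97M-V/def2-TZVP//B3LYP-D3(BJ)/def2-SVP. Reshaping the two molecules for the saddle point has a cost, and the electronic distortion energy of partner A at B3LYP-D3(BJ)/def2-SVP in the gas phase, 25.6 kcal/mol, is larger than that of partner B, 6.8 kcal/mol. Against that cost stands an electronic interaction energy of -23.5 kcal/mol between the two distorted partners at the transition state at B3LYP-D3(BJ)/def2-SVP in the gas phase. The ring closure as a whole carries a -24.3 kcal/mol reaction energy in electronic energy between the minima at the two ends of the path at ωB97M-V/def2-TZVP//B3LYP-D3(BJ)/def2-SVP in the gas phase.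

How high is the climb to the saddle point? Keeping the structures of the saddle point and of the minima on both sides as B3LYP-D3(BJ)/def2-SVP gave them, the barrier in electronic energy above the complex of the two partners in the gas phase is 20.6 kcal/mol at B3LYP-D3(BJ)/def2-SVP, 19.2 kcal/mol at B3LYP/6-31G(d), 24.8 kcal/mol at M06-2X/6-311+G(d,p), 23.3 kcal/mol at M06-2X/6-31G(d) and 24.2 kcal/mol at ωB97M-V/def2-TZVP. The blind forecast of 22.0 kcal/mol for the barrier in electronic energy above the complex of the two partners at ωB97M-V/def2-TZVP//B3LYP-D3(BJ)/def2-SVP in the gas phase turned out 2.2 kcal/mol too low.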